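As drawn, `CCOc1ccc(Cc2nc3cc([S@@+]([O-])CC)[c:5]([Cl:2])cc3n2CC2CCCCC2)cc1.C[S-:3]>>CCOc1ccc(Cc2nc3cc([S@@+]([O-])CC)[c:5]([S:3]C)cc3n2CC2CCCCC2)cc1.[Cl-:2]` puts the chlorine Cl2 on the ring carbon C5 of the substrate, and the ring carbon next to C5 carries the ethylsulfinyl group. In that group the sulfur bears a formal positive charge and the oxygen a formal negative one. The ring holding C5 is six-membered and is fused to a five-membered ring with two nitrogens. The attacking atom is S3 of the methanethiolate, which bears a formal negative charge. Two bonds change: C5-S3 forms and C5-Cl2 breaks. In kind, the step is an attack of an anion at an aromatic carbon that carries a halogen.

The forecaster reasoned that the ethylsulfinyl group was the only strong help on the ring. It expected the sulfur of that group to take up some of the negative charge at the adjacent ring carbon. It also expected the sulfur-oxygen dipole to help, though much less than a nitro group would. The forecaster judged the ring not strongly electron-poor, so it expected no stable addition intermediate. It expected one concerted displacement in which chloride would leave as the sulfur arrived. The forecaster reasoned that chloride would carry its charge better than methanethiolate, so that the step would release energy and the barrier would stay in check. The forecaster pictured C5-S3 as long at the transition state, well beyond its final length. The forecaster pictured C5-Cl2 as moderately stretched, with the departure of chloride begun but not advanced.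

Now the transition state itself. The optimised saddle point has a C5-S3 separation of 2.10 Å and C5-Cl2 at 1.84 Å at the saddle. Two reference lengths stand beside these: C5-Cl2 measuring 1.74 Å in the path's first minimum and C5-S3 measuring 1.77 Å in the path's last minimum. On the forming bond, the blind forecast of 2.25 Å for C5-S3 in the transition state lay 0.15 Å too long. The guess of 2.05 Å for C5-Cl2 was 0.21 Å too long.

How far has each bond changed? The charges and the Wiberg bond orders were taken from GFN2-xTB. The saddle point has a C5-S3 bond order of 0.58 at the transition state and a C5-Cl2 bond order of 0.86.

Which partner gives electrons? The methanethiolate has given up charge at the transition state, and the substrate has taken up charge at the transition state.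

How high does the barrier lie? The neural network potential OrbMol v2 provided both geometries and energies. Energies are gas-phase free energy (Grimme's treatment of low modes, at 298 K and 1 atm), counted from the complex of both partners, if nothing else is said. For this step the computation yields a 21.8 kcal/mol barrier. The blind forecast of 18.0 kcal/mol for the barrier turned out 3.8 kcal/mol too low. The barrier rests on one initial conformer.

Where do the products lie? The step closes with a -35.9 kcal/mol reaction energy, from the first minimum to the last, where the products stay together as one complex. The potential imitates ωB97M-V with def2-TZVPD. The energy of the saddle point was lowered by three tenths of a kcal/mol, to match DFT on like steps.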